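`COC(=O)[C:5](S(C)(=O)=O)=[N+:7]=[N-:3].FC(F)(F)C[C:2]#[CH:8]`

C5, the diazo carbon of `COC(=O)[C:5](S(C)(=O)=O)=[N+:7]=[N-:3]`, bears an ester group and a methylsulfonyl group, and it is bonded to N7, which is bonded to the end nitrogen N3. The partner is a terminal alkyne: C8 carries a hydrogen and C2 carries a methylene group. Two such alkynes are compared, `FC(F)(F)C[C:2]#[CH:8]` in the trifluoromethyl member and `FC[C:2]#[CH:8]` in the fluoro member. The trifluoromethyl member is drawn as `COC(=O)[C:5](S(C)(=O)=O)=[N+:7]=[N-:3].FC(F)(F)C[C:2]#[CH:8]>>COC(=O)[C@@:5]1(S(C)(=O)=O)[N:7]=[N:3][C:2](CC(F)(F)F)=[CH:8]1`. C5-C8 forms and N3-C2 forms, while C5-N7 drops to a single bond and C8-C2 drops to a double bond.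

What differs between the members? The methylene carbon next to C2 holds a trifluoromethyl group in one member and a fluorine atom in the other. C2 is an atom that takes a new bond, N3-C2, and the changed group stands on the carbon beside it.

What should this change do to the barrier? The forecaster reasoned that both chains would pull electron density out of the alkyne and weaken its ability to donate. It thought the fluorine close to C2 would weaken the alkyne a little more than the three fluorines further out. The forecaster expected the trifluoromethyl group to stand in the way of N3 approaching C2. The forecaster concluded that these two effects would largely cancel and that the two barriers would be about the same.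

Energies are given in electronic energy at ωB97M-V/def2-TZVP//B3LYP-D3(BJ)/def2-SVP in the gas phase and a barrier is counted from the separated molecules, unless something else is named. On the two barriers, the blind forecast that the two barriers would come out about the same does not hold: the barrier in electronic energy above the separated molecules at ωB97M-V/def2-TZVP//B3LYP-D3(BJ)/def2-SVP in the gas phase for the trifluoromethyl member, 20.3 kcal/mol, is higher than that for the fluoro member, 19.0 kcal/mol. The blind forecast of 0.6 kcal/mol for the gap between the two barriers in electronic energy above the separated molecules at ωB97M-V/def2-TZVP//B3LYP-D3(BJ)/def2-SVP in the gas phase came out 0.7 kcal/mol too small.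

How far apart do the two members lie? The barrier in electronic energy above the separated molecules at ωB97M-V/def2-TZVP//B3LYP-D3(BJ)/def2-SVP in the gas phase of the fluoro member lies 1.3 kcal/mol below that of the trifluoromethyl member.

What do the two transition states look like? The bond orders are of Wiberg's kind, in the IAO basis and the charges are IAO charges, at B3LYP-D3(BJ)/def2-SVP. The transition state is early in both members. The changed group stands beside C2. The bond to ask about is N3-C2, and then C5-C8 at the other end of the alkyne. For these two bonds and their end atoms, the two members are about the same in the share of its change in bond order that C5-C8 has made, the share of its change in bond order that N3-C2 has made, the charge on C5, the charge on N3, the charge on C8 and the charge on C2, all at the transition state.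

Where does the step end? The products are `COC(=O)[C@]1(S(C)(=O)=O)C=C(CC(F)(F)F)N=N1` and `COC(=O)[C@]1(S(C)(=O)=O)C=C(CF)N=N1`, and the reaction energy in electronic energy between the separate, relaxed molecules of the two sides at ωB97M-V/def2-TZVP//B3LYP-D3(BJ)/def2-SVP in the gas phase for the trifluoromethyl member, -48.9 kcal/mol, and that for the fluoro member, -49.6 kcal/mol, are about the same.

A second pair of barriers stands beside the pair above: the barrier in electronic energy above the separated molecules at B3LYP-D3(BJ)/def2-SVP in the gas phase for the fluoro member, 13.2 kcal/mol, is lower than that for the trifluoromethyl member, 14.7 kcal/mol.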